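`CO[B:1](OC)[CH2:8]/[CH:3]=[CH:9]/Cl.C[CH:4]=[O:6]`

On first seeing the structures, the forecaster thought of an allyl group passing from boron to a carbonyl carbon through a ring of reacting atoms. The drawn structures show what must happen. C9-C4 forms, B1-O6 forms and C8-B1 breaks, while the double bond of the allyl unit moves to the other side of C3 and the carbonyl group becomes a singly bonded alkoxy link to boron. Partner A is `CO[B:1]([CH2:8]/[CH:3]=[CH:9]/Cl)OC`, which bears B1, C3, C8 and C9, and partner B is `C[CH:4]=[O:6]`, which bears C4 and O6.

The forecaster reasoned that the two methoxy groups feed lone-pair density into the empty orbital on boron, and it reasoned that this would weaken the pull of boron on the aldehyde oxygen and make the climb costlier. It thought that the chlorine on the attacking carbon would withdraw density and should slow the attack somewhat. The small aldehyde was expected to add little further cost in the chair. Counting from the complex of the two molecules, the forecaster expected a barrier that calls for some thermal push. On the geometry, the forecaster pictured the oxygen engaging boron strongly, so that this contact should already be close to a full bond. The bond from boron to the methylene carbon was expected to be only moderately stretched from its resting length. With one change advanced and the others still behind, the forecaster judged that the transition state would be central.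

In the optimised saddle point the reacting atoms form a ring of six atoms in a chair. The contact between boron and the aldehyde oxygen is the place to begin, and the calculation finds B1-O6 measuring 1.56 Å at the transition state, against B1-O6 measuring 1.37 Å at the product end of the path. For this distance, the blind forecast of 1.70 Å for B1-O6 at the transition state came out 0.14 Å too long, which counts as a hit. The bond that boron gives up appears as C8-B1 measuring 1.76 Å, and the same bond shows C8-B1 measuring 1.59 Å at the reactant end of the path. The blind forecast of 1.76 Å for C8-B1 at the transition state came out exactly right, which counts as a hit. The new carbon-carbon contact completes the ring, with C9-C4 measuring 2.23 Å.

How far has each bond come? A word on definitions: bond orders are Wiberg bond orders in the IAO basis and charges are IAO charges, at B3LYP-D3(BJ)/def2-SVP. By that count B1-O6 stands at 62% of its change in bond order at the transition state, whereas C9-C4 stands at 33% of its change in bond order and C8-B1 stands at 31% of its change in bond order. Over the set, the three forming and breaking bonds have made 42% of their change in bond order on average. Regarding the place of the saddle point on the path, the blind forecast that the transition state would be central holds: the transition state is central.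

There remains the height of the climb. As a convention, energies are given in free energy (low modes after Grimme, 1 atm) at ωB97M-V/def2-TZVP//B3LYP-D3(BJ)/def2-SVP in the gas phase, unless something else is named, and a barrier is counted from the complex of the two partners. The reaction energy comes out as a -27.6 kcal/mol reaction energy in free energy (low modes after Grimme, 1 atm) between the minima at the two ends of the path at ωB97M-V/def2-TZVP//B3LYP-D3(BJ)/def2-SVP in the gas phase. The computed climb amounts to a 20.1 kcal/mol barrier in free energy (low modes after Grimme, 1 atm) above the complex of the two partners at ωB97M-V/def2-TZVP//B3LYP-D3(BJ)/def2-SVP in the gas phase. Set against that figure, the blind forecast of 19.0 kcal/mol for the barrier in free energy (low modes after Grimme, 1 atm) above the complex of the two partners at ωB97M-V/def2-TZVP//B3LYP-D3(BJ)/def2-SVP in the gas phase came out 1.1 kcal/mol too low, which counts as a hit.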